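I begin with what the forecaster had. It saw drawings and the list of changing bonds, and it saw no number of the calculation. I put the same drawing in front of me: `N(C(=O)Nc1cccc([c:8]1[O-:9])[N+](=O)[O-])c1ccccc1.c1([CH2:5][Br:3])ccc(F)cc1>>c1cc(ccc1[CH2:5][O:9][c:8]1c(cccc1NC(Nc1ccccc1)=O)[N+](=O)[O-])F.[Br-:3]`.

What happens here is a displacement of halide from an alkyl halide by an aryloxide.

I read the structures. The substrate has O9 on C8, and O9 bears the formal negative charge. The two ring carbons beside C8 carry the urea nitrogen and the nitro group. In the fluorobenzyl bromide, C5 is the methylene carbon, bonded to Br3 and to the fluorinated ring. O9-C5 forms. C5-Br3 breaks. In the product, O9 is bonded to both C8 and C5, and bromide stands alone.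

Now the forecaster's reasoning, in brief. The forecaster reasoned that this phenoxide would be a poor nucleophile. It thought the ring and the nitro group would spread the charge of O9. It thought the neighbouring urea would hold that charge tighter. The forecaster argued that attack would have to give up this internal stabilization. It expected the two partners to bind each other well before reaction, and it thought this would add to the climb. On the other side, the forecaster judged the benzylic carbon a good electrophile. It also judged bromide a very good leaving group. It expected a barrier somewhat above that of a simple phenoxide. For the transition state, it expected O9-C5 to stand well above its final length. It expected C5-Br3 to be stretched beyond its length in the reactant.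

Now I need an energy. Counting starts at the partners' complex, in gas-phase electronic energy, unless noted. Both geometries and energies are those of OrbMol v2, a neural network potential.

The computation gives an 18.3 kcal/mol barrier. The blind forecast of 16.0 kcal/mol for the barrier lay 2.3 kcal/mol too low. The barrier rests on one starting conformer.

Next, the geometry around C5. I find O9-C5-Br3 at 170° at the saddle point.

I want the bonding there too. GFN2-xTB yielded both the charges and the Wiberg bond orders. The calculated structure has an O9-C5 bond order of 0.35 at the transition state and a C5-Br3 bond order of 0.42. The ring-to-oxygen bond comes with a C8-O9 bond order of 1.29.

What about the two partners as wholes? The substrate has given up charge at the transition state, and the fluorobenzyl bromide has taken up charge at the transition state.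

I turn to the breaking bond. I note C5-Br3 measuring 1.97 Å at the reactant end of the path, against C5-Br3 measuring 2.55 Å in the transition state. The forecast of 2.38 Å for C5-Br3 came out 0.17 Å too short.

One bond remains, the forming one. I write down O9-C5 measuring 1.45 Å at the end of the path, beside O9-C5 measuring 1.96 Å in the transition structure. The guess of 2.00 Å for O9-C5 was 0.04 Å too long. The potential aims to copy ωB97M-V with def2-TZVPD.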